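Take the groups first, as you see them in `CNC(=O)[CH2:6][CH2:5][Se@:8](C)=[O:3]>>CNC(=O)[CH:6]=[CH2:5].C[Se:8][OH:3]`. Se8 carries a methyl group and the oxygen O3, and it is bonded to C5. The neighbouring carbon C6 carries the amide carbonyl and the hydrogen H6. Which bonds must change? H6-O3 forms, H6-C6 breaks and C5-Se8 breaks, while C6-C5 rises to a double bond and Se8-O3 drops to a single bond.

As drawn, from left to right, this step is a selenoxide syn elimination.

What would you expect from these structures alone? Here is what a blind forecaster expected. The forecaster pictured one concerted motion with no charged intermediate. The forecaster expected H6 to be relatively acidic, with the carbonyl stabilising negative character on C6. It thought that selenium would hold C5 loosely. It reasoned that the selenium-oxygen bond would relax as O3 became a hydroxyl. The forecaster concluded that these factors would keep the barrier down. The forecaster argued that losing a weak C5-Se8 bond would be repaid by a conjugated C6-C5 double bond and the H6-O3 bond. The step should therefore be exothermic.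

How high is the climb? Fix the terms first: unless something else is named, an energy here is an electronic energy at ωB97M-V/def2-TZVP on geometries from B3LYP-D3(BJ)/def2-SVP in the gas phase, and a barrier is counted from the reactant at its lowest located minimum. The calculation finds a barrier in electronic energy above the reactant at its lowest located minimum at ωB97M-V/def2-TZVP//B3LYP-D3(BJ)/def2-SVP in the gas phase that comes to 27.9 kcal/mol.

The blind forecast of 20.0 kcal/mol for the barrier in electronic energy above the reactant at its lowest located minimum at ωB97M-V/def2-TZVP//B3LYP-D3(BJ)/def2-SVP in the gas phase came out 7.9 kcal/mol too low.

But is that the only number you could quote for this saddle point? Walk through the kinds of energy. Zero-point energy is the vibrational energy that a molecule keeps even in its lowest vibrational state. With that term included, you arrive at a barrier in electronic energy with zero-point energy above the reactant at its lowest located minimum at ωB97M-V/def2-TZVP//B3LYP-D3(BJ)/def2-SVP in the gas phase that comes to 24.2 kcal/mol. Next comes a barrier in enthalpy above the reactant at its lowest located minimum at ωB97M-V/def2-TZVP//B3LYP-D3(BJ)/def2-SVP in the gas phase that comes to 24.2 kcal/mol. Now take the harmonic treatment of free energy, and you have a barrier in free energy (harmonic, 1 atm) above the reactant at its lowest located minimum at ωB97M-V/def2-TZVP//B3LYP-D3(BJ)/def2-SVP in the gas phase that comes to 24.5 kcal/mol. Switch the standard state, and you read a barrier in free energy (harmonic, 1 M) above the reactant at its lowest located minimum at ωB97M-V/def2-TZVP//B3LYP-D3(BJ)/def2-SVP in the gas phase that comes to 24.5 kcal/mol. Treat the low modes after Grimme, and the calculation has a barrier in free energy (low modes after Grimme, 1 atm) above the reactant at its lowest located minimum at ωB97M-V/def2-TZVP//B3LYP-D3(BJ)/def2-SVP in the gas phase that comes to 24.3 kcal/mol. Switch the standard state once more, and you meet a barrier in free energy (low modes after Grimme, 1 M) above the reactant at its lowest located minimum at ωB97M-V/def2-TZVP//B3LYP-D3(BJ)/def2-SVP in the gas phase that comes to 24.3 kcal/mol.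

From where do you count? So far every count has started at one place. Now start at the path itself, and you find a barrier in electronic energy above the minimum at the reactant end of the path at ωB97M-V/def2-TZVP//B3LYP-D3(BJ)/def2-SVP in the gas phase that comes to 27.9 kcal/mol.

Where does the step lead? The path closes with a 2.0 kcal/mol reaction energy in electronic energy between the minima at the two ends of the path at ωB97M-V/def2-TZVP//B3LYP-D3(BJ)/def2-SVP in the gas phase. You also meet a -1.0 kcal/mol reaction energy in electronic energy between the minima at the two ends of the path at B3LYP-D3(BJ)/def2-SVP in the gas phase. Last comes a 6.4 kcal/mol reaction energy in electronic energy between the separate, relaxed molecules of the two sides at ωB97M-V/def2-TZVP//B3LYP-D3(BJ)/def2-SVP in the gas phase.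

The blind forecast of -10.0 kcal/mol for the reaction energy in electronic energy between the separate, relaxed molecules of the two sides at ωB97M-V/def2-TZVP//B3LYP-D3(BJ)/def2-SVP in the gas phase came out 16.4 kcal/mol too low.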